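You asked which bonds change in this step, and the drawing gives the first answer: `[Ni:6](<-[P:2](C(C)(C)C)(C)C(C)(C)C)([CH2:1][CH2:4]c1c(C)ccc(c1)NC(=O)Nc1ccc(S(N)(=O)=O)cc1)[Br:5]>>[NiH:6]<-1([Br:5])(<-[CH2:1]=[CH:4]1c1c(ccc(NC(=O)Nc2ccc(S(N)(=O)=O)cc2)c1)C)<-[P:2](C)(C(C)(C)C)C(C)(C)C`. As the drawing has it, Ni6-H4 forms, and C4-H4 breaks; C4 joins Ni6 as part of the bound alkene. What happens here is a beta-hydride elimination at nickel. An arrow marks a ligand atom that lends electrons to the metal, and arrows from neighbouring carbons stand together for one side-on hold. Energies and coordinates were obtained with a neural network potential, OrbMol v2.

What sits on the metal? In the starting complex Ni6 holds di-tert-butylmethylphosphine and bromide. Ni6 also carries C1, and the chain runs on from C1 to C4. C4 bears a benzene ring with a methyl group on the ring carbon beside the attachment, and a urea link joins that ring to a further benzene ring carrying a sulfonamide. In the end form, Ni6 carries the former H4, Br5, P2 and the alkene C1-C4, and C4 still bears the same aryl group.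

What holds H4 before anything moves? The drawing omits it, but at the start H4 and C4 are already held by Ni6, an agostic contact. How are the groups placed around nickel? On Ni6, C1 lies opposite P2 at the start and the former H4 opposite Br5 at the end; forms with the ligands rearranged were not computed. Which spin state applies? The complex was taken as a singlet throughout.

Now walk through the three points, starting with the hydrogen on its way to the metal. Ni6-H4 is 1.62 Å before the step, 1.44 Å at the saddle point and 1.44 Å after the step. C4-H4 is 1.22 Å before the step, and before the step the angle C4-H4-Ni6 measures 95°. What about C4-H4 further along the path? No length is given for C4-H4 at the transition state, where the method is less certain.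

Next, take the carbon atoms. Ni6-C4 is 2.10 Å before the step. Before the step C1-C4 is 1.48 Å, at the transition state 1.40 Å, after the step 1.36 Å. Ni6-C1 goes from 1.89 Å before the step to 2.00 Å at the saddle point. Then come the remaining ligands on Ni6. Ni6-P2 goes from 2.28 Å through 2.21 Å in the transition state to 2.15 Å. At the transition state Ni6-Br5 comes to 2.36 Å; it is 2.31 Å before the step and 2.39 Å after the step.

What does it cost to get across, and where does the path land? OrbMol v2 imitates ωB97M-V/def2-TZVPD, and a small network taught at that level on similar steps corrected the electronic energies. The electronic energies include no zero-point energy, while a hydrogen moves in this step. Barriers count from the starting minimum, as gas-phase electronic energy. The path crosses a saddle point 2.4 kcal/mol above the start. The path started from a single starting conformer. The end lies at -0.4 kcal/mol against the start, which counts as level. In one direction, forward or back, the barrier lies near the method's error.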